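Let us begin with what the forecaster has on the board: the two structures, the bonds that change, the level and the medium, and not one number from the calculation. Partner A is `CO[C:3](C)=[C:4]=O`, which bears C3 and C4, and partner B is `[O:7]=[CH:5]CC(F)F`, which bears C5 and O7. C3 carries a methoxy group and a methyl group, and C4 is the central carbon of the cumulated system, doubly bonded to C3 and to its own oxygen. C5 is the aldehyde carbon, doubly bonded to O7, and the carbon next to it carries a difluoromethyl group. Two bonds form, C3-C5 and C4-O7. C3-C4 drops to a single bond, and C5-O7 drops to a single bond. The product is drawn with a four-membered ring.

What can we say from the drawing alone? The forecaster reasoned that C4 would be strongly electrophilic and that O7 would be the natural nucleophile to engage it. It expected the methoxy group to push electron density into C3 and raise its nucleophilicity toward C5, but it mistook the source of that density: a pi donor feeds the far carbon of a double bond, so it is the oxygen on C4, not the methoxy group, that makes C3 the nucleophilic carbon. The forecaster thought that the difluoromethyl group would pull electron density from C5, and that this would help the carbon-carbon bond and hinder the carbon-oxygen bond. The two bonds should then be more balanced, but the carbon-oxygen bond should still be the shorter one at the saddle. The forecaster guessed a distance for each of the two bonds on that footing. The forecaster argued that the closing ring and the loss of the two pi systems would keep the barrier up, and that the push-pull substitution would lower it from the bare parent reaction. It guessed a single figure for that barrier. It pictured the transition state as central between reactants and product.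

Now we turn to the calculation, and we begin with the geometry. The saddle point has a single imaginary frequency of 345i cm-1. Its optimised structure has C3-C5 at 2.34 Å at the transition state. The forecast of 2.30 Å for C3-C5 is 0.04 Å shorter than the calculated value and counts as a hit. For the other new bond we have C4-O7 at 2.00 Å. The forecast of 1.85 Å for C4-O7 is 0.15 Å shorter than the calculated value and counts as a hit. How does the motion across the saddle divide between these two bonds? C3-C5 makes up 26% of the stretching of the two forming bonds in the imaginary mode, and C4-O7 makes up 74% of the stretching of the two forming bonds in the imaginary mode. For scale, we write beside the saddle distances C3-C5 at 1.57 Å at the product end of the path and C4-O7 at 1.37 Å.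

Next come the energies, and we fix the convention on the board: the level is ωB97M-V/def2-TZVP//B3LYP-D3(BJ)/def2-SVP in the gas phase and the energies are given in electronic energy, unless something else is named; a barrier is counted from the separated molecules. We start with the two ends of the reaction, where the calculation gives a -44.1 kcal/mol reaction energy in electronic energy between the separate, relaxed molecules of the two sides at ωB97M-V/def2-TZVP//B3LYP-D3(BJ)/def2-SVP in the gas phase. Then we take the climb apart: the 15.9 kcal/mol of electronic energy to distort partner A, the 6.1 kcal/mol of electronic energy to distort partner B and the electronic interaction energy of -12.8 kcal/mol between them add up to the barrier of 9.2 kcal/mol in electronic energy above the separated molecules at B3LYP-D3(BJ)/def2-SVP in the gas phase. The climb we carry forward is a barrier of 15.1 kcal/mol in electronic energy above the separated molecules at ωB97M-V/def2-TZVP//B3LYP-D3(BJ)/def2-SVP in the gas phase. The blind forecast of 27.0 kcal/mol for the barrier in electronic energy above the separated molecules at ωB97M-V/def2-TZVP//B3LYP-D3(BJ)/def2-SVP in the gas phase lies 11.9 kcal/mol over the calculated value.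

That leaves the look of the saddle point. The bond orders are of Wiberg's kind, in the IAO basis and the charges are IAO charges, at B3LYP-D3(BJ)/def2-SVP. What has happened to the charge between the two molecules? Partner A has given up 0.11 e of charge at the transition state, and partner B has taken up 0.11 e of charge at the transition state. Beside this we write the frontier orbitals: the gap from the HOMO of partner B to the LUMO of partner A at B3LYP-D3(BJ)/def2-SVP, 5.9 eV, is larger than the gap from the HOMO of partner A to the LUMO of partner B at B3LYP-D3(BJ)/def2-SVP, 4.3 eV. How far have the bonds come? Among the bonds that form we have C3-C5 with a bond order of 0.24 at the transition state and C4-O7 with a bond order of 0.29. For the two old bonds we have C3-C4 with a bond order of 1.32 and C5-O7 with a bond order of 1.49. C3-C5 has made 26% of its change in bond order, and C4-O7 has made 28% of its change in bond order. C4-O7 and C3-C5 are about equally far along at the transition state, with a synchronicity of 0.96 at the transition state. Along the path the bonds change in one stage. On average the two forming bonds stand at 27% of their change in bond order at the transition state. The blind forecast that the transition state would be central does not hold: this is an early transition state.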